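The first reaction is drawn as `N[C:5](=O)[O:10]O.C[C:11](C)=[CH2:8]>>C[C:11](C)([O:10]O)[CH2:8][C:5](N)=O`, and the second reaction as `C[C:3]1([CH3:13])N[C:14]1=O.C[N:4]=[CH2:7]>>C[NH:4][CH2:7][C:14](=O)N[C:3](C)=[CH2:13]`. Each arrow starts from two separate molecules and ends at one.

The first reaction takes in `N[C:5](=O)[O:10]O` and an alkene. In the molecule on the left the carbon C5 is a carbonyl carbon. It carries an amino group, a doubly bonded oxygen and the oxygen O10, and O10 in turn carries a hydroxy group. The molecule ends in a peroxide link capped by a hydrogen.

The partner `C[C:11](C)=[CH2:8]` is an alkene of four carbons. C11 carries two methyl groups and is doubly bonded to C8, a methylene end. It bears no other functional group.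

Two bonds form and one breaks. C8-C5 is a new carbon-carbon bond, and it joins the methylene end of the alkene to the carbonyl carbon. C11-O10 is a new carbon-oxygen bond, and it ties O10 to the substituted end of the alkene. C5-O10 breaks, which parts O10 and its hydroxy group from the carbonyl carbon. C11-C8 drops to a single bond.

Put in one line, the two fragments of the peroxide molecule add across the double bond. The fragment with the amino group and the carbonyl lands on C8, and the fragment with the two oxygens lands on C11. At the saddle point the reacting atoms C5, O10, C11 and C8 form a ring of four atoms. Every hydrogen stays on the atom that holds it at the start, and the bond between the two oxygens stays whole.

The product `C[C:11](C)([O:10]O)[CH2:8][C:5](N)=O` holds what neither partner held, a plain amide group at the end of a chain of carbons. C11 is now a saturated carbon that carries the two methyl groups, the hydroperoxy group through O10, and C8. C8 is a methylene link between C11 and C5, and C5 carries the amino group and the doubly bonded oxygen.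

The level is ωB97M-V/def2-TZVP on geometries from B3LYP-D3(BJ)/def2-SVP in the gas phase throughout; each barrier is counted from the separated molecules. Zero-point and thermal terms come from a frequency calculation at B3LYP-D3(BJ)/def2-SVP, at 298.15 K. For the first reaction, in kcal/mol: 48.1 in electronic energy, 48.6 with zero-point energy, 47.9 as an enthalpy, 61.2 as a free energy (harmonic, 1 atm), 59.6 as a free energy (low modes after Grimme, 1 M).

The second reaction also takes in two molecules. One is `C[C:3]1([CH3:13])N[C:14]1=O`, a ring of three atoms: the carbon C3, a nitrogen that bears a hydrogen, and the carbonyl carbon C14. C3 carries two methyl groups, and one of them is labelled: its carbon is C13, and H13 is one of its hydrogens.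

The partner `C[N:4]=[CH2:7]` is an imine. N4 carries a methyl group and is doubly bonded to C7, a methylene end.

Two bonds form and two break. C7-C14 is a new carbon-carbon bond, from the methylene end of the imine to the carbonyl carbon of the ring. N4-H13 is a new bond to hydrogen, on the nitrogen of the imine. C3-C14 breaks, and the ring opens there. C13-H13 breaks, and the methyl group gives up H13. C3-C13 rises to a double bond, and C7-N4 drops to a single bond.

At the saddle point the reacting atoms C3, C14, C7, N4, H13 and C13 form a ring of six atoms. The nitrogen of the three-membered ring keeps both its bonds, to C3 and to C14, and the carbonyl oxygen stays on C14.

The product `C[NH:4][CH2:7][C:14](=O)N[C:3](C)=[CH2:13]` is an open chain with no ring left. N4 carries its methyl group and the former H13 and is joined through C7 to C14. C14 is the carbonyl carbon of an amide, and the amide nitrogen is bonded to C3, which carries the remaining methyl group and a double bond to C13. New at the end are an amine nitrogen with a hydrogen on it and a carbon-carbon double bond on the amide nitrogen.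

For the second reaction, in kcal/mol: 53.1 in electronic energy, 52.0 with zero-point energy, 51.5 as an enthalpy, 63.5 as a free energy (harmonic, 1 atm), 62.3 as a free energy (low modes after Grimme, 1 M).

Both drawings put two molecules on the left of the arrow and one on the right. Moving the standard state from 1 atm to 1 M lowers both free-energy barriers by 1.9 kcal/mol at 298.15 K (RT ln 24.46): in each reaction two molecules become one saddle point. What is left of the last step once the standard state is set aside, +0.3 in the first reaction and +0.7 kcal/mol in the second, is the low modes' treatment after Grimme.

The two drawings share several features. In each, a carbonyl carbon ends up bonded to a methylene carbon of the partner, and in each that carbonyl carbon ends in an amide group. In each, the partner enters with a double bond and leaves with that bond single. In each, the carbonyl carbon gives up one neighbour and takes on the new one: an oxygen goes in the first reaction, a ring carbon in the second.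

They part elsewhere. The first reaction has no ring in its starting molecules, and the second reaction opens one. The first reaction moves an oxygen with its hydroxy group and no hydrogen on its own; the second reaction moves a hydrogen from a carbon to a nitrogen. The first reaction uses up a carbon-carbon double bond, and the second reaction makes one. The reacting atoms close a ring of four atoms in the first reaction and of six in the second. Nitrogen sits in both molecules of the second reaction and in one molecule of the first.

Side by side, one or more of the bonds that form or break in the second reaction end at a hydrogen atom, in the first reaction none does; both start from two molecules and end as one; the two are paired because their electronic barriers lie within 5.0 kcal/mol, their heavy atoms within three, they share no molecule and are not of one class.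

In electronic energy the second reaction's barrier is the higher by 5.0 kcal/mol, in free energy (low modes after Grimme, 1 M) by 2.7 kcal/mol: the gap has shrunk by 2.3 kcal/mol. Zero-point energy gives +1.6, the step to enthalpy -0.2, the step to free energy +1.3 and the last step -0.4 kcal/mol to the first reaction's barrier less the second's: in sum +2.3 kcal/mol, from -5.0 kcal/mol in electronic energy to -2.7 kcal/mol in free energy (low modes after Grimme, 1 M); a plus raises the first reaction's barrier against the second's. Of the four steps zero-point energy moves the gap most; among pairs of this kind (a hydrogen at the changing bonds in one reaction alone; both from two molecules to one) drawn as this one is, computed alike, in which one step leads at all, it is that step in 57 of every 100. With zero-point energy the second reaction's barrier changes by -1.1 and the first reaction's by +0.5 kcal/mol: the lower step, by 1.6 kcal/mol, is the second reaction's.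

In the second reaction C13-H13 sits on a methyl group attached to the ring carbon C3. The first reaction has eleven modes above 2,500 cm-1 in the two separate molecules and eleven at the saddle point; the second has twelve and eleven; in both the first count equals the number of bonds to hydrogen atoms; in the second reaction one bond to hydrogen breaks, C13-H13, and one such mode is missing at the saddle point; in the first reaction none breaks and none is missing.

With the stretches of bonds to hydrogen set apart from everything else, of the two zero-point steps the modes above 2,500 cm-1 give -0.1 in the first reaction and -4.4 kcal/mol in the second, 4.3 kcal/mol apart, the lower in the second reaction; all other modes together give +0.6 in the first and +3.3 kcal/mol in the second.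

For the pair at hand, whose hydrogen H13 passes from C13 to N4 in the second reaction, as in 67 of 100 pairs of this kind, the reaction with a hydrogen among the atoms whose bonds form or break has the lower zero-point step; this share is counted over all pairs of the kind, and asks only which zero-point step is the lower.

In the second reaction one stretch of a bond to hydrogen, a mode above 2,500 cm-1, is there in the two separate molecules and not at the saddle point: that of the bond that breaks; its zero-point energy comes off the barrier; the modes above 2,500 cm-1 put 4.3 kcal/mol between the two zero-point steps, and all other modes together take back 2.7 kcal/mol of it.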